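As drawn in `FC(F)[C@@H:1]([CH2:3][CH:5]=[CH2:9])[CH:2]=[CH2:4]>>FC(F)/[CH:1]=[CH:2]\[CH2:4][CH2:9][CH:5]=[CH2:3]`, the difluoromethyl group sits on C1, and C1 is the one stereocentre of the reactant. As drawn, from left to right, this step is a Cope rearrangement. The other three places on C1 hold one hydrogen, the vinyl carbon C2 and the methylene carbon C3. The reactant is an open-chain diene: C2 and C4 make one double bond, with C4 a terminal methylene; C5 and C9 make the other, with C9 a terminal methylene, and C3 links C5 to C1. Read along the chain, the six reacting carbons run C4, C2, C1, C3, C5, C9, with a double bond at each end of that run. The carbon with the two fluorines is attached to C1 and stands outside the run. C2, C3, C4, C5 and C9 carry hydrogens alone beyond the chain.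

C9-C4 forms, joining the two terminal methylene carbons. C3-C1 breaks. C5-C3 rises to a double bond, and so does C1-C2. C9-C5 drops to a single bond, and so does C2-C4. At the saddle point the calculation has these six reacting atoms in a ring, a boat.

The product is again an open chain with two double bonds, both new. C1-C2 is one of them, with the difluoromethyl group on C1 and the rest of the chain on C2 standing cis to each other. C5-C3 is the other, with C3 now the terminal methylene. C1 is no longer a stereocentre, and C4 and C9 are methylene carbons linked by the new single bond.

Geometries from B3LYP-D3(BJ)/def2-SVP; on them electronic energies in the gas phase, barriers from the reactant at its lowest located minimum. From B3LYP-D3(BJ)/def2-SVP to B3LYP-D3(BJ)/def2-TZVP this step's barrier goes from 41.3 kcal/mol to 40.3 kcal/mol: by -1.0 kcal/mol. Eight of ten of the 506 steps of its class computed alike show a move between -1.0 kcal/mol and +0.7 kcal/mol, with a median of -0.3 kcal/mol: this step lies at the lower edge of that span. A small median move, -0.3 kcal/mol: on a next step of this class computed alike allow for 1.0 kcal/mol around the barrier at B3LYP-D3(BJ)/def2-SVP with the median added: so near the sum came to the barrier at B3LYP-D3(BJ)/def2-TZVP in eight of ten or more of these steps. On this step itself 41.3 kcal/mol with the median added gives 41.0 kcal/mol, 0.7 kcal/mol from the 40.3 kcal/mol at B3LYP-D3(BJ)/def2-TZVP: within that allowance. B3LYP-D3(BJ)/def2-TZVP puts this step's barrier too low: on the same geometries ωB97M-V/def2-TZVP gives 48.6 kcal/mol.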